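Let us put the step on the board as drawn: `C[C:7]([CH:5]=[CH2:1])=[CH2:6].Fc1cc(F)cc(C[CH:2]=[O:4])c1>>C[C:7]1=[CH:5][CH2:1][O:4][C@H:2](Cc2cc(F)cc(F)c2)[CH2:6]1`. The first molecule is a chain of four carbons, C1, C5, C7 and C6, with a methyl group on C7. That puts the methyl group right next to the methylene end C6, while the other methylene end, C1, has only C5 as its carbon neighbour. In the second molecule, the aldehyde carbon C2 carries one hydrogen, the oxygen O4 and a methylene group, and that methylene leads to a benzene ring with two fluorine atoms. We can read the changes straight off the drawing. C6-C2 forms, C1-O4 forms, C2-O4 drops to a single bond, C5-C1 drops to a single bond, C6-C7 drops to a single bond and C7-C5 rises to a double bond. The product ring holds six atoms, one of them oxygen.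

As drawn, from left to right, this step is a hetero-Diels-Alder reaction of a diene with a heterodienophile.

A forecaster reasoned from these structures that the carbonyl group of an unactivated aldehyde was a weak dienophile. It thought the distant fluorines would do only a little for C2, and it thought the methyl group would help the diene somewhat. The forecaster concluded that the barrier should stand above that of a comparable all-carbon cycloaddition. The forecaster judged that the reaction should be clearly favourable. It reasoned that giving up a carbonyl pi bond would pay less than giving up an alkene pi bond, so the energy released should be smaller than in an all-carbon cycloaddition.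

Now we need numbers on the board, and we fix the convention for them. Unless the sentence names something else, read every energy as electronic energy at ωB97M-V/def2-TZVP on geometries from B3LYP-D3(BJ)/def2-SVP in the gas phase and every barrier as measured from the separated molecules.

How high is the saddle point? The calculation finds a barrier of 23.4 kcal/mol in electronic energy above the separated molecules at ωB97M-V/def2-TZVP//B3LYP-D3(BJ)/def2-SVP in the gas phase. On this height, the blind forecast of 26.0 kcal/mol for the barrier in electronic energy above the separated molecules at ωB97M-V/def2-TZVP//B3LYP-D3(BJ)/def2-SVP in the gas phase proved 2.6 kcal/mol too high.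

Let us keep the geometries and change the level. The barrier in electronic energy above the separated molecules in the gas phase, always with the saddle point and the minima on both sides as optimised at B3LYP-D3(BJ)/def2-SVP, comes to 17.5 kcal/mol at B3LYP-D3(BJ)/def2-SVP, 25.3 kcal/mol at B3LYP/6-31G(d), 24.0 kcal/mol at M06-2X/def2-TZVP, 20.7 kcal/mol at ωB97X-D/def2-SVP and 23.4 kcal/mol at ωB97M-V/def2-TZVP.

We can also write each level against the one that made the geometries. Take the first comparison: from B3LYP-D3(BJ)/def2-SVP to B3LYP/6-31G(d)//B3LYP-D3(BJ)/def2-SVP the barrier, counted from the separated molecules, rises by 7.8 kcal/mol; both barriers are in electronic energy in the gas phase. The second line on the board reads differently: from B3LYP-D3(BJ)/def2-SVP to M06-2X/def2-TZVP//B3LYP-D3(BJ)/def2-SVP the barrier, counted from the separated molecules, rises by 6.5 kcal/mol; both barriers are in electronic energy in the gas phase. For the third, from B3LYP-D3(BJ)/def2-SVP to ωB97X-D/def2-SVP//B3LYP-D3(BJ)/def2-SVP the barrier, counted from the separated molecules, rises by 3.2 kcal/mol; both barriers are in electronic energy in the gas phase.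

Where does the step lead? The path ends with a reaction energy that comes to -27.1 kcal/mol in electronic energy between the minima at the two ends of the path at ωB97M-V/def2-TZVP//B3LYP-D3(BJ)/def2-SVP in the gas phase. The same minima give a reaction energy that comes to -25.7 kcal/mol in electronic energy between the minima at the two ends of the path at B3LYP-D3(BJ)/def2-SVP in the gas phase. The separate molecules give a reaction energy that comes to -29.9 kcal/mol in electronic energy between the separate, relaxed molecules of the two sides at ωB97M-V/def2-TZVP//B3LYP-D3(BJ)/def2-SVP in the gas phase. The blind forecast of -22.0 kcal/mol for the reaction energy in electronic energy between the separate, relaxed molecules of the two sides at ωB97M-V/def2-TZVP//B3LYP-D3(BJ)/def2-SVP in the gas phase proved 7.9 kcal/mol too high.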